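Start from what the drawing puts on and next to the reacting atoms: `C1N[C@@H:2]([CH:9]=[O:6])[C@H:8]1[OH:3]>>C(N[CH:2]=[CH:9][OH:6])[CH:8]=[O:3]`. The class of this step gathers steps that start from one molecule, drawn from two public data sets and recomputed at one level, in each of which, as here, a hydrogen-oxygen bond forms, a carbon-carbon bond breaks, a hydrogen-oxygen bond breaks, a carbon-carbon single bond becomes a double bond, a carbon-oxygen single bond becomes a double bond and a carbon-oxygen double bond becomes a single bond. The sorting looks at the changing bonds and at which of them share an atom, at nothing beyond in the molecule; the members hold up to 10 non-hydrogen atoms. What is the starting molecule? It is a four-membered ring of one nitrogen and three carbons, with a methylene carbon between the nitrogen and C8. C2 stands next to the ring nitrogen and bears a formyl group: C9, with its double bond to O6. C8 bears a hydroxyl group: O3, with H3 on it. C2 and C8 are bonded to each other, which places the formyl group and the hydroxyl group on neighbouring ring atoms. Which bonds change? C8-C2 breaks, and the four-membered ring is open. O3-H3 breaks and O6-H3 forms. C9-O6 drops to a single bond, while C2-C9 and O3-C8 each rise to a double bond. And at the saddle point? There the reacting atoms O3, H3, O6, C9, C2 and C8 form a ring of six atoms. What do you have at the end? You have an open chain, `[O:3]=[CH:8]CN[CH:2]=[CH:9][OH:6]`, with an aldehyde at C8 and, on the nitrogen, an enol whose hydroxyl group sits on C9. B3LYP-D3(BJ)/def2-SVP, gas phase, for energies, geometries and harmonic frequencies alike; in this class one molecule passes through the saddle point, and both barriers count from the minimum at the reactant end of the path. Vibrations keep half a quantum each even at absolute zero: the zero-point energy; its change on the way to the saddle point goes into the barrier. This step has an electronic barrier of 19.4 kcal/mol; with zero-point energy it stands at 16.6 kcal/mol: a correction of -2.8 kcal/mol. Counted over 31 of the class's steps, the correction has a median of -3.7 kcal/mol; the middle four fifths reach from -4.4 kcal/mol to -2.2 kcal/mol; the step told here lies inside that range. The rule to carry over: electronic barrier less 3.7 kcal/mol gives the barrier with zero-point energy, within 1.5 kcal/mol for at least four in five counted steps. For this step the median correction gives 15.7 kcal/mol, the computed barrier 16.6 kcal/mol: a gap of 0.9 kcal/mol, inside the margin.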